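The bonds that have to be made and broken stand at their atom labels in the reaction `c1ccc(O[C:3]([CH:7]=[C:9]=[O:4])=[O:6])cc1.FC[CH:5]=[O:1]>>FC[C@@H:5]1[O:6][C:3](Oc2ccccc2)=[CH:7][C:9](=[O:4])[O:1]1`. As drawn, from left to right, this step is a [4+2] cycloaddition of an alpha-oxoketene with a carbonyl compound to a 1,3-dioxin-4-one. On the left are two molecules. The first, `c1ccc(O[C:3]([CH:7]=[C:9]=[O:4])=[O:6])cc1`, is a ketene with C9 as its central carbon, double-bonded to both C7 and O4. C7 bears one hydrogen and is joined to the carbonyl carbon C3. C3 carries the carbonyl oxygen O6 and a phenoxy group, and this end of the molecule is a phenyl ester. The second, `FC[CH:5]=[O:1]`, is an aldehyde: C5 is double-bonded to O1 and bears one hydrogen and a fluoromethyl group. On the right is a single molecule, `FC[C@@H:5]1[O:6][C:3](Oc2ccccc2)=[CH:7][C:9](=[O:4])[O:1]1`, with a six-membered ring of C5, O6, C3, C7, C9 and O1. O6-C5 forms between the ester's carbonyl oxygen and the aldehyde carbon. C9-O1 forms between the ketene's central carbon and the aldehyde oxygen. No pair of atoms bonded on the left is separated on the right; what is given up is double bonds. C5-O1 drops to a single bond. O6-C3 drops to a single bond. C7-C9 drops to a single bond. C3-C7 rises to a double bond. In the product, C5 bears two ring oxygens beside its hydrogen and fluoromethyl group, and it is drawn as a stereocentre of one defined configuration. C3 bears the phenoxy group and a ring oxygen, and C9 is a ring carbonyl carbon with O4 outside the ring.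
The energies are electronic, in the gas phase; reaction energies are differences between the separate, relaxed molecules of the two sides; both levels are run on one set of geometries, from B3LYP-D3(BJ)/def2-SVP. At B3LYP-D3(BJ)/def2-SVP this step's reaction energy is -23.2 kcal/mol; at B3LYP-D3(BJ)/def2-TZVP it is -14.6 kcal/mol, a shift of +8.6 kcal/mol. Among the 473 steps counted for this class, the shift has a median of +7.6 kcal/mol, eight of ten from +6.4 kcal/mol to +9.2 kcal/mol; this step, one of those counted, lies inside that span. With a further step of this class in hand, its reaction energy at B3LYP-D3(BJ)/def2-SVP plus 7.6 kcal/mol stands for the one at B3LYP-D3(BJ)/def2-TZVP, allowing 1.6 kcal/mol (how far that span reaches from its median); what the margin covers is the shift's spread among the counted steps, not the error of either level. On this step: -23.2 kcal/mol plus 7.6 kcal/mol gives -15.6 kcal/mol; the value computed at B3LYP-D3(BJ)/def2-TZVP is -14.6 kcal/mol, a gap of 1.0 kcal/mol, inside the margin.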